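What happens in this step, where a carboxyl group passes from nitrogen to carbon, and how far does its barrier depend on the method of calculation?

Start with what is drawn: `C[C:2](=[C:3](C)C)[NH:5][C:4](=O)O>>[H]/[N:5]=[C:2](\C)[C:3](C)(C)[C:4](=O)O`. On the left, N5 carries one hydrogen and the carboxyl carbon C4, which bears a carbonyl oxygen and a hydroxyl group, making the molecule a carbamic acid. The third neighbour of N5 is the alkene carbon C2, which also bears a methyl group. Its partner in the double bond, C3, bears two methyl groups and no hydrogen. Reactant and product are isomers: the same atoms, with the carboxyl group on a different atom.

A class means here the same pattern of bonds that form, break or change their order, between the same elements; its members are steps of two public data sets, computed anew.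

Now take the four reacting atoms in turn. At nitrogen, the N5-C4 bond breaks, and the carboxyl group departs from N5 with both of its oxygens still on C4. At carbon, C4-C3 forms, a new bond that joins the carboxyl carbon to the alkene carbon with the two methyl groups. In the same step, C2-C3 drops to a single bond and N5-C2 rises to a double bond. At the saddle point, the reacting atoms form a ring of four atoms. No hydrogen changes its place, and none of the three methyl groups changes its carbon. The product is an imine with a carboxylic acid group on the neighbouring carbon: N5 bears its hydrogen and is doubly bonded to C2, which keeps its methyl group, while C3 now bears two methyl groups, C2 and the carboxyl carbon C4.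

On geometries from B3LYP-D3(BJ)/def2-SVP throughout: electronic energies in the gas phase, with barriers from the minimum at the reactant end of the path. At M06-2X/def2-TZVP this step's barrier is 60.6 kcal/mol, at ωB97M-V/def2-TZVP 58.8 kcal/mol: a move by -1.8 kcal/mol. Among the 196 steps of its class computed alike the median move is -1.6 kcal/mol; between -2.2 kcal/mol and 0.0 kcal/mol lie eight of ten: this step lies inside that span. A next step of this class computed alike: its barrier at M06-2X/def2-TZVP plus the class's median, give or take 1.6 kcal/mol, is what to expect at ωB97M-V/def2-TZVP: it held in eight of ten or more of these steps. On this step itself 60.6 kcal/mol with the median added gives 59.0 kcal/mol, 0.2 kcal/mol from the 58.8 kcal/mol at ωB97M-V/def2-TZVP: within that allowance; without the median added the miss is 1.8 kcal/mol; this step is itself among the 196 steps counted.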